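Start with what is drawn around the reacting atoms in `COc1ccc([C:1]#[N+:5][CH2-:8])cc1.C[Se][CH:4]=[CH2:9]>>COc1ccc([C:1]2=[N:5][CH2:8][C@H:4]([Se]C)[CH2:9]2)cc1`. As drawn, from left to right, this step is a 1,3-dipolar cycloaddition of a nitrile ylide to an alkene. The nitrile ylide `[CH2-:8][N+:5]#[C:1]c1ccc(OC)cc1` carries a para-methoxyphenyl group on C1. C1 has no hydrogen: its only neighbours are that aryl carbon and N5, to which it is drawn with a triple bond. N5 bears the formal positive charge and has C8 as its other neighbour. C8 is a methylene end with the formal negative charge. So the three-atom unit runs C1, N5, C8, with an aryl group at one end and two hydrogens at the other. The alkene `[CH2:9]=[CH:4][Se]C` is a vinyl group on selenium, and selenium also carries a methyl group. C4 is the alkene carbon bonded to selenium, and it has one hydrogen; C9 is the terminal methylene carbon, with two hydrogens and no other substituent.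

The labels pair the ends this way: C1-C9 forms, joining the aryl-bearing carbon to the terminal methylene, and C8-C4 forms, joining the methylene end of the ylide to the selenium-bearing carbon. The C9-C4 bond drops to a single bond. The product `COc1ccc([C:1]2=[N:5][CH2:8][C@H:4]([Se]C)[CH2:9]2)cc1` has a new five-membered ring of C1, N5, C8, C4 and C9, with one nitrogen in it. C1 keeps its aryl group and carries a double bond to the ring nitrogen; C4 keeps the methylseleno group and its hydrogen and is a stereocentre as drawn; C8 and C9 are ring methylene carbons, and the formal charges are gone.

On geometries from B3LYP-D3(BJ)/def2-SVP throughout: electronic energies in the gas phase, with barriers from the separated molecules. +2.8 kcal/mol: by so much this step's barrier moves from B3LYP-D3(BJ)/def2-SVP, 4.3 kcal/mol, to ωB97M-V/def2-TZVP, 7.1 kcal/mol. Over 102 steps of the class, computed alike, that change has a median of +2.7 kcal/mol; its middle eight tenths run from +2.2 kcal/mol to +3.2 kcal/mol: this step lies inside that span. In eight of ten or more of these steps the class's median, added to the barrier at B3LYP-D3(BJ)/def2-SVP, gave the barrier at ωB97M-V/def2-TZVP to within 0.5 kcal/mol: on a next step of the class computed alike allow for that much. On this step itself 4.3 kcal/mol with the median added gives 7.0 kcal/mol, 0.1 kcal/mol from the 7.1 kcal/mol at ωB97M-V/def2-TZVP: within that allowance.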